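Notes to self on the ring contraction `N[c:6]1[cH:4][n:8][cH:1][n:2]1N>>N/[C:6]([CH:4]1[N:8]=[CH:1]1)=[N:2]\N`. Start from what is drawn. The reactant `N[c:6]1[cH:4][n:8][cH:1][n:2]1N` is a five-membered ring holding two nitrogens, N2 and N8, and three carbons, C1, C4 and C6. N2 carries an amino group, and so does its neighbour C6. C1 sits between N2 and N8 and bears one hydrogen; C4 sits between C6 and N8 and also bears one hydrogen. In the product `N/[N:2]=[C:6](\N)[CH:4]1[CH:1]=[N:8]1` the atoms C1, C4 and N8 make a three-membered ring, which hangs on C6 through C4.

Which bonds have to change? C1-C4 forms. N2-C1 breaks. N2-C6 rises to a double bond in the drawing, and C4-C6 drops to a single bond. C1 lets go of N2 and ends up on C4, while it stays attached to N8 throughout. The reacting atoms at the transition state form a ring of four atoms.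

What would one expect from the structures alone? The forecaster reasoned that a flat delocalised ring is given up for a small ring, so the step should cost a great deal of energy. It reasoned that the two amino groups would help the new unit around C6 and N2 only to a limited degree. The forecaster argued that the product should lie high in energy, so the transition state should be late. On timing, the forecaster thought that cutting N2-C1 is what frees C1 to swing toward C4. It reasoned that both amino groups push electron density toward N2 and should weaken its bond to C1. N2-C1 was therefore expected to change before C1-C4. The forecaster pictured one continuous motion over one saddle, and it expected no separate intermediate on the way.

Now along the path. Conventions for everything below: what follows is electronic energy at B3LYP-D3(BJ)/def2-SVP in the gas phase wherever nothing else is named, with each barrier counted from the minimum at the reactant end of the path. Also, bond orders are Wiberg bond orders in the IAO basis.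

The place to look is the top of the climb, where C1 is held between its old partner N2 and its new partner C4. In the calculation, 56% into the stretch of the path in which the bonds change, the electronic energy at B3LYP-D3(BJ)/def2-SVP in the gas phase stands at 96.5 kcal/mol above the minimum at the reactant end of the path; C1-C4 is 1.81 Å long (bond order 0.46), N2-C1 is 1.95 Å long (0.44). The climb to this point comes out as a barrier of 96.5 kcal/mol in electronic energy above the minimum at the reactant end of the path at B3LYP-D3(BJ)/def2-SVP in the gas phase. A single-point check on the same geometry gives a barrier of 95.4 kcal/mol in electronic energy above the minimum at the reactant end of the path at ωB97M-V/def2-TZVP//B3LYP-D3(BJ)/def2-SVP in the gas phase. On the height, the blind forecast of 58.0 kcal/mol for the barrier in electronic energy above the minimum at the reactant end of the path at B3LYP-D3(BJ)/def2-SVP in the gas phase was 38.5 kcal/mol too low.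

Where does the saddle lie with respect to the bond changes? The blind forecast that the transition state would be late does not hold: judged by how far the bond changes have come, the transition state is central.

Do the two main bonds go one after the other? Concerning the sequence, the forecast that N2-C1 would change before C1-C4 along the path has the numbers leaning for it: the bond orders at the saddle put the breaking of N2-C1 ahead, though the lead is not wide enough on every measure for a firm call.

Next thing to look at is the product end of the stretch, with the three-membered ring of C1, C4 and N8 and the gap between N2 and C1. There, 97% into the stretch of the path in which the bonds change, the electronic energy at B3LYP-D3(BJ)/def2-SVP in the gas phase stands at 66.4 kcal/mol above the minimum at the reactant end of the path; C1-C4 is 1.47 Å long (bond order 0.94), N2-C1 is 2.26 Å long (0.10).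

Is there any stop between these two points? As to the form of the path, the blind forecast that the path would run in one stage holds: the path has a single stage.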